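Which bonds have to be made, and which double bonds have to become single, in `C[C:3](C[C:1](C)=[CH2:8])=[C:6]=O>>C[C:3]12C[C:1]1(C)[CH2:8][C:6]2=O`? In this step two carbon-carbon bonds form and two carbon-carbon double bonds become single bonds; the steps of its class, steps that start from one molecule, taken from a public data set and computed anew, all share this pattern of bonds between the same elements. Membership goes by the changing bonds and by which of them share an atom, not by what else the molecule bears; the largest member has 9 non-hydrogen atoms.

Between which labelled atoms do these changes lie? The new bonds are C3-C1 and C8-C6. C3-C6 drops to a single bond, and C1-C8 drops to a single bond.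

What does the reactant carry at these four atoms? It is one open chain that holds a ketene and an alkene. C6 is the ketene carbon that bears the oxygen, and its other double bond runs to C3. C3 bears a methyl group and a methylene group, and that methylene links it to C1. C1 bears a methyl group of its own, and its double bond runs to C8, a methylene end.

What is new in the product? The C3-C1 bond closes a three-membered ring with the linking methylene. The C8-C6 bond closes a four-membered ring of C3, C1, C8 and C6, a cyclobutanone fused to that three-membered ring at C3-C1. C3 and C1 are now quaternary carbons, each with its methyl group, C8 is a ring methylene, and C6 is the ketone carbon.

The geometries come from B3LYP-D3(BJ)/def2-SVP; the barriers, electronic energies in the gas phase, count from the minimum at the reactant end of the path. Between B3LYP-D3(BJ)/def2-SVP and ωB97M-V/def2-TZVP this step's barrier moves by +2.6 kcal/mol: from 22.8 kcal/mol to 25.4 kcal/mol. The class's own record, 53 steps computed alike: a median move of +0.1 kcal/mol, eight of ten from -5.1 kcal/mol to +2.6 kcal/mol: this step lies at the upper edge of that span. In the median the class hardly moves, by +0.1 kcal/mol: what matters is the allowance; for a next step of this class computed alike, add the class's median to its barrier at B3LYP-D3(BJ)/def2-SVP and allow 5.2 kcal/mol either way for the barrier at ωB97M-V/def2-TZVP: of the steps counted, eight of ten or more bear that out. Left as it stands, this step's 22.8 kcal/mol at B3LYP-D3(BJ)/def2-SVP lies 2.6 kcal/mol from its barrier at ωB97M-V/def2-TZVP; the class's median added gives a sum of 22.9 kcal/mol, 2.5 kcal/mol away: within the allowance. This step is itself among the 53 steps counted.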